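Start with what sits on the reacting atoms in the reaction as drawn: `CC[N+:6](=[CH2:2])[O-:5].COC(=O)[C:4](C(F)(F)F)=[O:3]>>CC[N:6]1[CH2:2][O:3][C@@:4](C(=O)OC)(C(F)(F)F)[O:5]1`. Take the nitrone on the left, `[CH2:2]=[N+:6]([O-:5])CC`. What does C2 carry? Two hydrogens, which makes it a methylene end, joined by a double bond to N6. And N6? It carries an ethyl group and the oxygen O5, and the drawing gives N6 a positive formal charge and O5 a negative one. Now turn to the other molecule, `COC(=O)[C:4](=[O:3])C(F)(F)F`. Here C4 is the carbon of a carbonyl group, joined by a double bond to O3, and it bears two groups: a trifluoromethyl group and a methyl ester group. On one side of C4, then, stands a carbon with three fluorines; on the other stands the ester's own carbonyl carbon, with its methoxy group. O3 has no other neighbour.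

As drawn, from left to right, this step is a 1,3-dipolar cycloaddition of a nitrone to a carbonyl group.

What happens atom by atom? Follow the two ends of the nitrone. C2 meets O3, and the new bond C2-O3 forms. O5 meets C4, and the new bond O5-C4 forms. Each of the two new bonds joins a carbon to an oxygen. And the two double bonds of the reacting atoms? C2-N6 drops to a single bond, and O3-C4 drops to a single bond. C2 stays bonded to N6, O3 stays bonded to C4, and O5 stays on N6.

Now read the product, `CC[N:6]1[CH2:2][O:3][C@@:4](C(=O)OC)(C(F)(F)F)[O:5]1`. It is a five-membered ring. Go round it and you pass N6, C2, O3, C4 and O5, and then you are back at N6. Where have the formal charges gone? The drawing of the product puts none on N6 or O5. C2 is now a methylene group between N6 and O3. C4 holds four different groups: O3, O5, the trifluoromethyl group and the methyl ester group, and the drawing fixes its configuration. The ethyl group, the trifluoromethyl group and the ester group come through as they were drawn on the left. The saddle point between these two ends has the endo shape, with the ester's carbonyl group s-cis to the reacting O3-C4 double bond.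

Counted from the complex of the two partners, the energies are electronic, at B3LYP-D3(BJ)/def2-SVP in the gas phase; how far a bond has come is measured by the share made of its change in Wiberg bond order from end to end of the path. 9.2 kcal/mol is the barrier, -7.3 kcal/mol the reaction energy. At the saddle point C2-O3 measures 1.95 Å (bond order 0.39) and O5-C4 measures 1.75 Å (bond order 0.56). On the mean the two forming bonds have come 46% of their way at the saddle point; the 31 steps of its class computed alike show a median of 47%, eight of ten between 44% and 49%: this step lies inside that span. Of these steps the half with a reaction energy of -6.6 kcal/mol or under has its saddle points at a median of 46%, the other half at 47%: within a point of each other: in this class the two halves do not part; this step is of the more downhill half. The 159 classes computed alike, cut in three by their median reaction energies: in the most downhill third (-108.0 kcal/mol to -34.6 kcal/mol) the classes' saddle points lie at a median of 26%, in the middle third at 39%, in the third at the uphill end (-9.5 kcal/mol to +38.3 kcal/mol) at 51%; this step's class, at -6.6 kcal/mol, is of the last third; for related steps textbooks know this direction, the more downhill the earlier the saddle point, as the Hammond postulate. In this step's class the bonds have come within 3 points of the class's median in eight of ten or more of the steps: so much to allow for on a next step of the class.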